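What becomes of each bond in `CC[C@@H]1[C@@H](C(=O)OC)[C@:8]2(C)[N:7]=[CH:1][C@H:9]1[N:5]=[N:2]2>>CC[C@@H]1[C@@H](C(=O)OC)[C:8](C)=[N:7][CH:1]=[CH:9]1.[N:5]#[N:2]`, and what do the numbers for this step say?

Start with C8 and C9, the two bridgehead carbons of `CC[C@@H]1[C@@H](C(=O)OC)[C@:8]2(C)[N:7]=[CH:1][C@H:9]1[N:5]=[N:2]2`. C8 carries a methyl group and is bonded to N2 and N7; C9 carries one hydrogen and is bonded to N5 and C1. The ring carbon next to C8 bears the methyl ester group, and the ring carbon next to C9 bears the ethyl group.

The step drawn here, read from left to right, is a retro-Diels-Alder loss of dinitrogen from the bicyclic adduct of an azine and an alkene.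

The reactant has three bridges of two atoms each between C8 and C9: N2 and N5, joined by a double bond; N7 and C1, joined by a double bond; and the two substituted carbons, joined by a single bond. The product side holds two molecules. One is `CC[C@H]1[CH:9]=[CH:1][N:7]=[C:8](C)[C@@H]1C(=O)OC`, with a single six-membered ring of five carbons and one nitrogen, made up of C8, N7, C1, C9 and the two substituted carbons. The other is `[N:5]#[N:2]`, dinitrogen, made of N2 and N5 alone.

Two bonds break, C8-N2 and N5-C9, and no new bond joins a pair of atoms that were unbonded in the reactant. In the ring that remains, C8-N7 rises to a double bond, C9-C1 rises to a double bond, and C1-N7 drops to a single bond, the link between those two double bonds. N2-N5 rises to a triple bond.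

All energies are electronic energies in the gas phase; both levels are run on one set of geometries, from B3LYP-D3(BJ)/def2-SVP; each reaction energy is taken between the separate, relaxed molecules of the two sides. For this step the calculation gives a reaction energy of -36.5 kcal/mol at M06-2X/def2-TZVP and of -34.1 kcal/mol at ωB97M-V/def2-TZVP, a shift of +2.4 kcal/mol. Among the 538 steps counted for this class, the median shift is +2.1 kcal/mol and eight of ten fall between +1.8 kcal/mol and +2.5 kcal/mol; this step is among those counted and lies inside that span. As to a further step of the class, its reaction energy at M06-2X/def2-TZVP plus 2.1 kcal/mol stands for the one at ωB97M-V/def2-TZVP, with a margin of 0.4 kcal/mol, as far as that span reaches from the median; the margin is on the shift between the two levels alone, not on how accurate either level is. On this step: -36.5 kcal/mol plus 2.1 kcal/mol gives -34.4 kcal/mol; at ωB97M-V/def2-TZVP the calculation gives -34.1 kcal/mol, 0.3 kcal/mol away, inside the margin.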